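`[CH2:6]=[CH:2][CH:8]=[O:3].CCO[CH:5]=[CH2:7]`

You asked: what happens to the barrier of this ring closure when the hydrogen on C8 becomes a trifluoromethyl group?

Start with the drawings. The formyl member joins `[CH2:6]=[CH:2][CH:8]=[O:3]` to `[CH2:7]=[CH:5]OCC`, and the trifluoroacetyl member joins `[CH2:6]=[CH:2][C:8](=[O:3])C(F)(F)F` to the same second molecule. In both, the chain runs C6, C2, C8, O3: C6 is a methylene end, C2 carries one hydrogen, C8 is the carbonyl carbon and O3 is the carbonyl oxygen. On the second molecule, C5 bears the ethoxy group and C7 is the methylene end. C6-C7 forms and O3-C5 forms, and a ring of six atoms closes. Meanwhile C2-C8 rises to a double bond, C6-C2 drops to a single bond, C8-O3 drops to a single bond and C7-C5 drops to a single bond.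

The one change sits on C8: a hydrogen in the formyl member, a trifluoromethyl group in the trifluoroacetyl member. C8 forms neither new bond, and it stands directly next to O3, one end of O3-C5.

The forecaster reasoned that the trifluoromethyl group would pull electron density out of the whole conjugated chain. That should lower the empty orbital of the chain and strengthen its interaction with the ethoxy-bearing alkene. The forecaster expected the trifluoroacetyl member to have the lower barrier, and it guessed a size for the gap.

What follows is electronic energy at ωB97M-V/def2-TZVP on geometries from B3LYP-D3(BJ)/def2-SVP in the gas phase wherever nothing else is named, with each barrier counted from the separated molecules. Each member's transition state is the exo one; the endo paths are not compared here. On the direction of the effect, the blind forecast that the trifluoroacetyl member would have the lower barrier holds: the barrier in electronic energy above the separated molecules at ωB97M-V/def2-TZVP//B3LYP-D3(BJ)/def2-SVP in the gas phase for the trifluoroacetyl member, 12.8 kcal/mol, is lower than that for the formyl member, 18.6 kcal/mol. The barrier in electronic energy above the separated molecules at ωB97M-V/def2-TZVP//B3LYP-D3(BJ)/def2-SVP in the gas phase of the trifluoroacetyl member lies 5.8 kcal/mol below that of the formyl member. The blind forecast of 3.0 kcal/mol for the gap by which the trifluoroacetyl member would lie below the other, both barriers taken in electronic energy above the separated molecules at ωB97M-V/def2-TZVP//B3LYP-D3(BJ)/def2-SVP in the gas phase, came out 2.8 kcal/mol too small.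

Now to the transition states, one member at a time. By bond order is meant the Wiberg bond order in the IAO basis, by charge the IAO charge, at B3LYP-D3(BJ)/def2-SVP. The group on C8 stands next to O3, and the question to ask is how far O3-C5 has come beside C6-C7. At the transition state of the formyl member, O3-C5 is less advanced than C6-C7. Put the same question to the other member. At the transition state of the trifluoroacetyl member, O3-C5 is less advanced than C6-C7.

Step back now to the path as a whole: the transition state is early in both members. The remaining measures can be set side by side: the two members are about the same in the mean share of their change in bond order that the two forming bonds have made, the charge on C6, the charge on O3, the charge on C7, the charge on C5 and the synchronicity, all at the transition state.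

Where does each step end? The reaction energy in electronic energy between the separate, relaxed molecules of the two sides at ωB97M-V/def2-TZVP//B3LYP-D3(BJ)/def2-SVP in the gas phase for the trifluoroacetyl member, -39.5 kcal/mol, is lower than that for the formyl member, -33.7 kcal/mol.

How far does the effect on the barrier hang on the method? The barrier in electronic energy above the separated molecules at B3LYP-D3(BJ)/def2-SVP in the gas phase for the formyl member, 11.0 kcal/mol, is higher than that for the trifluoroacetyl member, 5.3 kcal/mol.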